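`CC[C:6](=O)[O:2]/[C:7](C)=[N:4]/c1ccncc1`

N4-C6 and O2-C6 are the bonds at stake in `CC[C:6](=O)[O:2]/[C:7](C)=[N:4]/c1ccncc1>>CC[C:6](=O)[N:4](c1ccncc1)[C:7](C)=[O:2]`. The step drawn here, read from left to right, is a Mumm rearrangement.

What is the starting molecule? In `CC[C:6](=O)[O:2]/[C:7](C)=[N:4]/c1ccncc1`, an isoimide, O2 links two carbons, C6 and C7. C6 carries an ethyl group and a doubly bonded oxygen. C7 carries a methyl group and a double bond to N4. N4 bears a pyridine ring, joined through the ring carbon opposite the ring nitrogen.

Which bonds change, and between which atoms? N4-C6 forms and O2-C6 breaks. C7-O2 rises to a double bond, and C7-N4 drops to a single bond.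

What is new in the product? `CC[C:6](=O)[N:4]([C:7](C)=[O:2])c1ccncc1` is an imide: N4 now bears the pyridine ring and two acyl groups, the propanoyl group at C6 and the acetyl group at C7, and O2 is the carbonyl oxygen of C7.

Both barriers start from the reactant at its lowest located minimum; B3LYP-D3(BJ)/def2-SVP, gas phase, is the level of geometries, harmonic frequencies and energies alike; in this class one molecule passes through the saddle point. The energy that vibrations keep at absolute zero, the zero-point energy, differs between starting point and saddle point: that difference is added to the electronic barrier. In electronic energy the barrier is 18.3 kcal/mol, with zero-point energy 17.8 kcal/mol: this step's correction comes to -0.5 kcal/mol. Four in five of 155 counted steps of the class show a correction from -1.1 kcal/mol to -0.6 kcal/mol, median -0.8 kcal/mol; this step's correction lies over that range. On a further step of the class take 0.8 kcal/mol off the electronic barrier and keep a margin of 0.3 kcal/mol: that held in at least four of five counted steps. Here: 17.5 kcal/mol with the median correction, 17.8 kcal/mol by the calculation: 0.3 kcal/mol apart, inside the margin; the margin is the longer of that range's two sides from the median, so a step beyond the end nearer the median can still lie inside it.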